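`CC(=O)OC[CH2:2][S:5][S@:7](C(C)(C)C)=[O:1]>>CC(=O)OC[CH:2]=[S:5].CC(C)(C)[S:7][OH:1]`

`CC(C)(C)[S@:7](=[O:1])[S:5][CH2:2]c1cc(F)cc(F)c1>>CC(C)(C)[S:7][OH:1].Fc1cc(F)cc([CH:2]=[S:5])c1`

Taken from left to right as drawn, each of the two reactions is a syn elimination of a thiosulfinate over five centres, giving a thiocarbonyl compound and a sulfenic acid.

Same in both reactions: the reacting chain. On the left-hand side, C2 carries H2 and S5, S5 is bonded to S7, and S7 carries O1 and a tert-butyl group. That is one molecule per member. The right-hand side has two molecules: a thiocarbonyl compound built on C2 and S5, and the tert-butyl sulfenic acid, in which S7 is bonded to O1 and O1 to the former H2. The sulfenic acid is the identical molecule in both members.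

Bond changes, told once for both: the new bond on the right is H2-O1, while H2-C2 and S5-S7 are gone. C2-S5 rises to a double bond, and S7-O1 drops to a single bond.

The one group that changes is the one on C2. The acetoxymethyl member has an acetoxymethyl group there, and the 3,5-difluorophenyl member has a 3,5-difluorophenyl group. On each side of each reaction, the group stands directly on C2, an atom whose bonds change. On the right-hand side, C2 is the thiocarbonyl carbon. In the acetoxymethyl member, the methylene carbon is the atom attached to C2, and the ester part lies further off. In the 3,5-difluorophenyl member, a ring carbon is attached to C2, and the two fluorine atoms lie further off on the ring.

Reactants and products keep the structures optimised at B3LYP-D3(BJ)/def2-SVP, where their harmonic frequencies are computed as well; one definition serves both members: right-hand side less left-hand side, taken between the separate, relaxed molecules of the two sides; the reaction energies compared come from the single level B3LYP-D3(BJ)/def2-SVP, for the gas phase; a difference of 1.0 kcal/mol or less is too close to call; above that, the lower reaction energy is the more negative or less positive one; the conditions behind a free energy are an ideal gas at 1 atm for each molecule, and 298.15 K; one molecule ends as two in both reactions: translation and rotation are gained at the cost of vibration, a gain of entropy that the free energy counts and the electronic energy does not.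

Taken in electronic energy, the reaction energy is 23.1 kcal/mol in the acetoxymethyl member's case and 15.4 kcal/mol in the 3,5-difluorophenyl member's; the two differ by 7.7 kcal/mol, with the 3,5-difluorophenyl member the lower.

In free energy the acetoxymethyl member shows a reaction energy of 7.2 kcal/mol, the 3,5-difluorophenyl member one of 1.3 kcal/mol; the two differ by 5.9 kcal/mol, with the 3,5-difluorophenyl member the lower.

On paper, the 3,5-difluorophenyl member's reaction forwards and the acetoxymethyl member's backwards add up to an exchange, whose energy is the 3,5-difluorophenyl member's reaction energy less the acetoxymethyl member's.

As the kind of energy changes, the acetoxymethyl member's reaction energy shifts by -15.9 kcal/mol, the 3,5-difluorophenyl member's by -14.1 kcal/mol; that takes the difference from -7.7 kcal/mol to -5.9 kcal/mol: a change of 1.8 kcal/mol.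

The count for this class covers 82 pairs built from 64 reactions: a reaction energy shifts by 13.8 kcal/mol in the median, a difference by 0.3 kcal/mol (sizes only); eight in ten differences change by 0.7 kcal/mol at most; ranking is possible in electronic energy for 65 pairs: in free energy the ranking comes out the same in 63, opposite in none, too close to call in 2; this pair was itself counted for the class.

In the case of one more pair from this class, estimate the difference in free energy by the one in electronic energy; eight times out of ten the two lie within 0.7 kcal/mol; the ranking is kept in 63 of 65 ranked pairs; for a single reaction energy the median shift is 13.8 kcal/mol: at least twice a difference's 0.3 kcal/mol; the 0.7 kcal/mol reflects how the differences scatter, not how accurate the harmonic treatment is.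

Carried over unchanged, this pair's difference would be off by 1.8 kcal/mol, outside the 0.7 kcal/mol allowed; the 3,5-difluorophenyl member stays the lower member, in electronic energy and in free energy.

How often such an estimate holds was counted on some computed cases of the class; for further cases it may hold less often.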